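`c1c(Cl)c[cH:2][c:8]([c:6]1[Cl:3])-[c:7]1[n:4][nH][cH:9][c:1]1[CH:11]1C(=C(NC(C)=[C:5]1C(=O)OC)C)C(OC)=O`

Every bond stays in place across this step, and one drawing serves for both ends: a dihydropyridine ring with methyl and ester groups, joined at C11 to C1 of a pyrazole ring, which carries a dichlorophenyl ring at C7.

`c1c(Cl)c[cH:2][c:8]([c:6]1[Cl:3])-[c:7]1[n:4][nH][cH:9][c:1]1[CH:11]1C(=C(NC(C)=[C:5]1C(=O)OC)C)C(OC)=O`

The moving part is the bond C7-C8, which links the pyrazole ring to the dichlorophenyl ring. The step is a turn around the bond between two aromatic rings, through the flat form. Of the four atoms beside the axis, C1 bears a branched alkyl carbon, N4 is bare, C6 bears a chlorine and C2 bears a hydrogen. The neural network potential OrbMol v2 produced both energies and geometries. In the flat form C1 lines up with C2, and N4 with C6. A second flat form, C1 beside C6, was left out.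

The forecaster began with the pyrazole, whose outward-splayed bonds seemed to leave more room in the flat form than a pair of six-membered rings would offer. It judged the chosen passage, with the large group against the hydrogen and the chlorine against the bare nitrogen, to be the gentler arrangement. The chlorine facing the nitrogen lone pair looked like a real cost, part electrostatic and part crowding. H2 pressing on the C11 substituent seemed softer, since the dihydropyridine ring could turn to point H11 toward H2 and stand roughly upright to the pyrazole, with its esters above and below. Lost conjugation at the minimum counted for little in its reckoning, and the flat form seemed to repay only a little. It settled on a moderate barrier, above that of a singly ortho-substituted biaryl and well below that of a truly locked one. For the start it pictured a strong twist, short of a right angle, forced by the chlorine and the large neighbour.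

The calculation followed the whole passage from one end to the other, and geometry comes first. The angle between the two ring planes is about 60° in the starting form, 0° at the top of the barrier and about 60° in the final form. The guess of 62° for the twist at the start was about 2° too wide. At the top of the barrier the dihedral angle C1-C7-C8-C6 comes to 180°. C7-C8 is 1.48 Å in the starting form, 1.49 Å at the top of the barrier and 1.48 Å in the final form. The angle C1-C7-C8 is 128° in the starting form, 131° at the top of the barrier and 128° in the final form. Attention then turns to the edges of the passing rings, where the atoms meet. Where C1 passes C2, the nearest approach is H11···H2 at 1.68 Å. The group joined through C11-C1 turns as well: the dihedral angle C5-C11-C1-C9 is -61° at the top of the barrier. The potential approximates ωB97M-V/def2-TZVPD. On the edge where N4 faces C6, the closest contact at the top of the barrier is N4···Cl3 at 2.85 Å. Energies complete the account. Barriers count from the first minimum, in gas-phase electronic energy. The step demands a climb of 8.2 kcal/mol to the saddle point. The barrier comes from one initial conformer. On the barrier the forecaster gave 9.0 kcal/mol, which is 0.8 kcal/mol too high. End minus start is 0.1 kcal/mol, too little to call one the lower.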